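Which groups sit on or next to the reacting atoms in this step, `FC(F)(F)[C:4]1=[C:2](C(F)(F)F)[C@:7]2(c3ccncc3)O[C@H:5]1[CH:8]=[CH:6]2>>FC(F)(F)[c:4]1[c:2](C(F)(F)F)[c:7](-c2ccncc2)o[cH:5]1.[CH:6]#[CH:8]`?

As drawn, from left to right, this step is a retro-Diels-Alder loss of an alkyne from a 7-oxanorbornadiene to a furan.

C7 carries a pyridyl group, joined through the ring carbon opposite the nitrogen. C5, C6 and C8 each carry one hydrogen. C2 is bonded to C7, C4 is bonded to C5, and each of these two neighbours bears a trifluoromethyl group.

How is the molecule on the left built? It is an uncharged bicycle of seven ring atoms. C7 and C5 are its bridgeheads, and three bridges join them: a single oxygen atom, the pair C2 and C4 with a double bond between them, and the pair C6 and C8 with a double bond between them.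

What stands on the right? Two separate molecules. One is the furan, whose ring holds the oxygen atom along with C7, C2, C4 and C5. The other is ethyne, made of C6 and C8 with their hydrogens.

Which bonds are gone, and which are new? C7-C6 breaks, and C5-C8 breaks. Each bridgehead thereby gives up one carbon neighbour. No bond on the right joins two atoms that were apart on the left.

What becomes of the bonds between atoms that stay joined? In a Kekulé drawing of the furan, C7-C2 rises to a double bond, and C4-C5 rises to a double bond. C2-C4 drops to a single bond. C8-C6 rises to a triple bond.

Only the level of the energy changes: the geometries are those of B3LYP-D3(BJ)/def2-SVP; the comparison is of electronic energies in the gas phase; reaction energies are differences between the separate, relaxed molecules of the two sides.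

At M06-2X/def2-TZVP this step's reaction energy is 9.3 kcal/mol; at ωB97M-V/def2-TZVP it is 14.9 kcal/mol; the shift is +5.6 kcal/mol.

In this class, with 242 steps counted, the median shift is +4.5 kcal/mol and eight of ten fall between +3.7 kcal/mol and +5.5 kcal/mol; this step, one of those counted, lies over that span.

With a further step of this class in hand, add 4.5 kcal/mol to the value at M06-2X/def2-TZVP, and the result estimates its reaction energy at ωB97M-V/def2-TZVP, allowing 1.0 kcal/mol (how far the span above reaches from its median); that margin is on the change of level alone.

Worked on this step, 9.3 kcal/mol plus 4.5 kcal/mol makes 13.8 kcal/mol; the value computed at ωB97M-V/def2-TZVP is 14.9 kcal/mol, a gap of 1.1 kcal/mol, outside the margin.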